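`O=[S@@:7]1[CH2:1][C:4](c2cccc(F)c2)=[CH:5][CH2:6][O:9]1`

Notes on this step, for later. All the bonds that change lie in one ring, S7, C1, C4, C5, C6, O9, and the step is this: `O=[S@@:7]1[CH2:1][C:4](c2cccc(F)c2)=[CH:5][CH2:6][O:9]1>>O=[S:7]=[O:9].Fc1cccc([C:4](=[CH2:1])[CH:5]=[CH2:6])c1`. The step drawn here, read from left to right, is a retro-hetero-Diels-Alder loss of sulfur dioxide from a sultine to a diene.

Left side, one molecule. Walk round its six-membered ring. S7 is bonded to C1 and O9 and carries one unlabelled oxygen outside the ring, drawn doubly bonded; the structure also marks S7 as a stereocentre. C1 is a methylene carbon between S7 and C4. C4 and C5 share the one double bond of the ring. C6 is a second methylene carbon, joined to C5 and O9, and O9 closes the ring back to S7.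

Now what each reacting atom bears. C4 carries the aryl group, a phenyl ring with fluorine meta to the point of attachment. That fluorine sits on none of the reacting atoms. C5 carries one hydrogen. C1 and C6 carry two hydrogens each and no substituent, but C1 stands next to the aryl-bearing C4, while C6 stands next to C5.

Right side, two molecules. One is sulfur dioxide, made of S7, O9 and the unlabelled oxygen. The other is the diene, with C1 and C6 as its methylene ends, C4 and C5 as its inner carbons, and the aryl group still on C4.

Bond by bond, then. Two bonds break: C1-S7, the carbon-sulfur link, and C6-O9, the carbon-oxygen link. S7 and O9 stay joined and leave as one unit, and O9-S7 rises to a double bond. In the carbon chain, C1-C4 rises to a double bond, C5-C6 rises to a double bond, and C4-C5 drops to a single bond. No two atoms that were apart on the left become bonded on the right, so the step has breaking bonds and changes of bond order and nothing else. One molecule goes in and two come out. At the saddle point the reacting atoms form a ring of six atoms, and its shape is endo.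

Energies are electronic, at B3LYP-D3(BJ)/def2-SVP in the gas phase, counted from the minimum at the reactant end of the path; how far a bond has come means the share made of its change in Wiberg bond order between the path's two ends. The step has a barrier of 19.0 kcal/mol and a reaction energy of +9.6 kcal/mol. At the saddle point C1-S7 measures 2.21 Å (bond order 0.45) and C6-O9 measures 2.01 Å (bond order 0.37). On the mean the two breaking bonds have come 57% of their way at the saddle point; the 85 steps of its class computed alike show a median of 55%, eight of ten between 52% and 57%: this step lies at the upper edge of that span, within a point of its end. Up to a reaction energy of +7.3 kcal/mol, their median, these steps make up the less uphill half, with saddle points at a median of 54%; the other half at 57%: in this class the bonds have come less far at the saddle points of the less uphill steps; this step is of the more uphill half. Three classes, computed alike and ordered by their median reaction energies, each with that median and, behind it, the median of how far the bonds have come at its saddle points: a 1,3-dipolar cycloaddition of a nitrile ylide to an imine, 31 steps: -57.1 kcal/mol, 26%; a gas-phase addition of the O-H bond of a single water or alcohol molecule across a carbonyl oxide, 45 steps: -31.3 kcal/mol, 27%; this step's class, 85 steps: +7.3 kcal/mol, 55%. A next step of this step's class has 3 points to allow for around the class's median: eight of ten or more of its steps keep within that; less far the less uphill that next step is.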